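In `O=[C:9]=[CH:7]F.Clc1ccccc1[CH:8]=[O:4]>>O=[C:9]1[C@H:7](F)[C@H:8](c2ccccc2Cl)[O:4]1`, C7-C8 and C9-O4 form, while C7-C9 and C8-O4 each drop to a single bond. Nothing leaves either partner: every atom of the two starting molecules appears in the product.

The left-hand partner is fluoroketene. C9 is the central carbon of its two consecutive double bonds, one to the oxygen and one to C7, and C7 carries the fluorine and one hydrogen. The right-hand partner is an aldehyde. C8 is the formyl carbon, doubly bonded to O4, and it carries one hydrogen and a benzene ring; the chlorine stands on the ring carbon adjacent to the one that bears C8.

Counting neighbours gives the change at each atom. C9 has two neighbours in fluoroketene and three in the product: its carbonyl oxygen, C7 and O4. C7 has three neighbours in fluoroketene and four in the product: C9, C8, the fluorine and the hydrogen. C8 has three neighbours in the aldehyde and four in the product: O4, C7, its hydrogen and the benzene ring. O4 has one neighbour in the aldehyde and two in the product, C8 and C9.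

Followed round, the connections run from C9 to C7, from C7 to C8, from C8 to O4 and from O4 back to C9, so the chain closes on itself. The product as drawn is a lactone with a four-membered ring of three carbons and one oxygen. The fluorine stands on C7 and the chlorophenyl group on C8, neighbours in that ring, and both carbons are drawn with a defined configuration. The carbon-fluorine bond, the carbon-chlorine bond and the benzene ring are untouched as drawn. The calculation treats the whole change as a single step, with one saddle point between the complex of the two partners and the product.

No structure was relaxed in a solvent: each number there rests on single points at the gas-phase geometries and is set against the gas phase; energies are electronic, at B3LYP-D3(BJ)/def2-SVP, the barrier counted from the complex of the two partners; 0.5 kcal/mol or less counts as about the same. For this step the calculation finds a barrier of 13.7 kcal/mol in the gas phase. For acetonitrile, the conductor-like model lowers the barrier by 1.6 kcal/mol; SMD lowers it by 2.3 kcal/mol. For toluene, the conductor-like model lowers the barrier by 0.8 kcal/mol; SMD lowers it by 1.2 kcal/mol. In the conductor-like model the barrier comes out 0.8 kcal/mol lower in acetonitrile than in toluene. Charges are IAO charges. The labelled atoms are, as drawn, C7 and C9 of fluoroketene and C8 and O4 of the aldehyde; at them C7-C8 and C9-O4 form, and C7-C9 and C8-O4 each drop to a single bond. The labelled atoms bear about as much charge, whatever its sign, at the transition state as at the reactant end of the path. In every 100 steps computed alike whose labelled atoms bear about as much charge, signs aside, at the transition state, acetonitrile in the conductor-like model lowers the barrier in 47, raises it in 18 and leaves it about the same in 35: this step belongs to the 47 with the lower barrier; in SMD acetonitrile lowers this step's barrier.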